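I read the drawing: `C=C/[CH:6]=[N+:3](/C)[CH2-:1].c1cncc([C:4]#[CH:8])c1>>C=C[C@@H:6]1[N:3](C)[CH2:1][C:4](c2cccnc2)=[CH:8]1`.

I begin on the left. C6 carries a vinyl group and one hydrogen, and it is double-bonded to N3. N3 carries a methyl group and the positive charge. C1 is a methylene end, bonded to N3, and it holds the negative charge. Now the second partner. C4 carries a pyridine ring. C8 is the terminal carbon, with one hydrogen. C4 and C8 share a triple bond.

Next I read the right side. The product holds a ring of five atoms. The ring runs C6, N3, C1, C4, C8 and back to C6. The chain C6, N3, C1 brings three atoms to it, and C4 and C8 bring two. C6-C8 forms. C1-C4 forms. C6-N3 drops to a single bond. C4 and C8 now share a double bond. The vinyl group stays on C6, the methyl group stays on N3, and the pyridine ring stays on C4. C1 is now a ring methylene between N3 and C4. C6 now carries four different groups. The product has no formal charges.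

The step drawn here, read from left to right, is a 1,3-dipolar cycloaddition of an azomethine ylide to an alkyne.

That settles the drawing. Now I need terms for the path. Bond orders are Wiberg bond orders in the IAO basis and charges are IAO charges. Energies are given in electronic energy at B3LYP-D3(BJ)/def2-SVP in the gas phase, unless something else is named, and a barrier is counted from the complex of the two partners.

I start at the reactant end and watch C6-C8 and C1-C4. The point at 25% of the stretch of the path in which the bonds change has an electronic energy at B3LYP-D3(BJ)/def2-SVP in the gas phase of 5.1 kcal/mol above the complex of the two partners, with 2.41 Å for C6-C8 (bond order 0.21), 2.52 Å for C1-C4 (0.17).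

Where does the transition state lie? The transition state is reached at 28% of the stretch of the path in which the bonds change.

How high does it stand? The calculation finds a 5.2 kcal/mol barrier in electronic energy above the complex of the two partners at B3LYP-D3(BJ)/def2-SVP in the gas phase. Beside it stands a 6.0 kcal/mol barrier in electronic energy above the complex of the two partners at ωB97M-V/def2-TZVP//B3LYP-D3(BJ)/def2-SVP in the gas phase.

How far have the two forming bonds come there? Early or late is judged here by the bond orders: on average the two forming bonds have come 21% of their way at the transition state (early under 40%, late over 60%), which makes it early; the place on the way, in per cent of the stretch, is a second measure.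

I note the overall shape. The path has a single stage.

I look again at C6-C8 and C1-C4. The point at 99% of the stretch of the path in which the bonds change has an electronic energy at B3LYP-D3(BJ)/def2-SVP in the gas phase of 53.9 kcal/mol below the complex of the two partners, with 1.57 Å for C6-C8 (bond order 0.96), 1.56 Å for C1-C4 (0.95).

At 99% of that stretch the path is not yet at its end: the energy there lies 17.2 kcal/mol above the minimum at the product end of the path. The step has a reaction energy in electronic energy between the minima at the two ends of the path at B3LYP-D3(BJ)/def2-SVP in the gas phase that comes to -71.1 kcal/mol.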